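Look first at what our forecaster had on the desk: the structures, the bonds that change, the level of theory, the medium and the question asked. What it did not have was a single number from the calculation. You get the same view, so here is the reaction: `N#CC[N:2]=[N+:6]=[N-:4].COc1cccc([C:5]#[C:1]C)c1>>COc1cccc(-[c:5]2[n:4][n:6][n:2](CC#N)[c:1]2C)c1`.

As drawn, from left to right, this step is a 1,3-dipolar cycloaddition of an azide to an alkyne.

To keep the two molecules apart, partner A is `N#CC[N:2]=[N+:6]=[N-:4]`, which bears N2, N4 and N6, and partner B is `C[C:1]#[C:5]c1cccc(OC)c1`, which bears C1 and C5. Now read the drawing with me. What sits where? N2 carries the cyanomethyl group, N4 is the terminal nitrogen of the azide, and N6 is its middle atom. C5 carries the methoxy-substituted aryl ring, and C1 carries the methyl group. Two bonds form, N2-C1 and N4-C5, and a ring of five atoms closes.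

What would you conclude from this view alone? The forecaster reasoned that the cyanomethyl group would pull electron density away from N2 and, mistakenly, that it would leave N4 the more nucleophilic end of the azide; that end is in fact the substituted nitrogen, N2. The aryl ring was thought to make C5 the more electrophilic carbon of the alkyne, which is probably also a mistake, as such a ring usually gives that role to the far carbon, C1. The forecaster concluded that N4 should pair naturally with C5. N4-C5 was expected to be the shorter contact at the transition state, and N2-C1 was expected to be the longer one. The forecaster thought that the cyanomethyl and methyl groups would stand near one another on that side. Both contacts should still be long and should be distant from their final ring values; the forecaster concluded that the transition state would be early.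

And how high should the barrier be? The forecaster argued that an internal alkyne with a donating aryl group and a methyl group would give a poorly matched orbital gap. It reasoned that bringing two molecules together would add an entropic penalty to the free energy. Both costs were expected to show in the barrier.

Now turn to the calculation. You need one convention from here on: unless something else is named, an energy here is a free energy (harmonic, 1 atm) at ωB97M-V/def2-TZVP on geometries from B3LYP-D3(BJ)/def2-SVP in the gas phase and a barrier is counted from the separated molecules. How high is the pass? The calculation arrives at a barrier that comes to 33.6 kcal/mol in free energy (harmonic, 1 atm) above the separated molecules at ωB97M-V/def2-TZVP//B3LYP-D3(BJ)/def2-SVP in the gas phase. The blind forecast of 32.0 kcal/mol for the barrier in free energy (harmonic, 1 atm) above the separated molecules at ωB97M-V/def2-TZVP//B3LYP-D3(BJ)/def2-SVP in the gas phase lies 1.6 kcal/mol under the calculated value and counts as a hit. And what lies beyond the pass? Next comes a reaction energy of -54.1 kcal/mol in free energy (harmonic, 1 atm) between the separate, relaxed molecules of the two sides at ωB97M-V/def2-TZVP//B3LYP-D3(BJ)/def2-SVP in the gas phase.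

Go now to the transition state and take the two contacts one at a time. The optimised structure has N2-C1 measuring 2.24 Å at the transition state. The forecast of 2.30 Å for N2-C1 is 0.06 Å longer than the calculated value and counts as a hit. Turn to the other contact, and you find N4-C5 measuring 2.21 Å. For this contact, the forecast of 2.15 Å for N4-C5 is 0.06 Å shorter than the calculated value and counts as a hit. For scale, the path ends with N2-C1 measuring 1.37 Å at the product end of the path and N4-C5 measuring 1.37 Å.

What about the electrons? Look at the frontier orbitals of the two partners: the gap from the HOMO of partner A to the LUMO of partner B at B3LYP-D3(BJ)/def2-SVP, 7.1 eV, is larger than the gap from the HOMO of partner B to the LUMO of partner A at B3LYP-D3(BJ)/def2-SVP, 4.4 eV. One more convention comes in here: the charges are IAO charges and the bond orders are of Wiberg's kind, in the IAO basis, at B3LYP-D3(BJ)/def2-SVP. How much charge has moved by the top of the pass? Partner B has given up 0.05 e of charge at the transition state, and partner A has taken up 0.05 e of charge at the transition state.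

How far have the bonds come? The new contacts appear with N2-C1 with a bond order of 0.24 at the transition state and N4-C5 with a bond order of 0.28. Inside the old frameworks you read N2-N6 with a bond order of 1.42, N6-N4 with a bond order of 2.15 and C1-C5 with a bond order of 2.43. Put that as progress: N2-C1 has made 20% of its change in bond order, and N4-C5 has made 21% of its change in bond order. Along the path the bonds change in one stage. So where on the path does this transition state stand? The blind forecast that the transition state would be early holds: this is an early transition state.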